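Let us start with the drawing, before anyone talks about energy. Here is the reaction of the tert-butoxy member, with its labels: `CC(C)(C)O[C:8]1=[C:2](F)[C:4](=[O:6])[C:1](=[O:7])[O:9]1>>CC(C)(C)O[C:8]([C:2](F)=[C:4]=[O:6])=[O:9].[C-:1]#[O+:7]`. What sits on the reacting atoms? C1 carries the carbonyl oxygen O7 and has two ring neighbours, the ring oxygen O9 and the carbonyl carbon C4. C4 carries O6. Next to C4 stands C2 with its fluorine, and C2 is joined by a double bond to C8. C8 closes the five-membered ring through O9, and it carries the group that this lesson is about.

What happens to that ring? You can read it from the two sides of the arrow. Two bonds break, O9-C1 and C1-C4. C1 leaves with O7 as carbon monoxide. What remains is an open chain: O9 is now a carbonyl oxygen on C8, and C2 keeps its fluorine and stands between C8 and C4, with C4 and O6 forming the end of a ketene unit. On paper, O9-C8 rises to a double bond, C4-C2 rises to a double bond, C1-O7 rises to a triple bond, and C2-C8 drops to a single bond.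

All four members share these changes. What differs between them? Only the group on C8, the carbon that holds both O9 and C2. You have seen the tert-butoxy member, whose reactant is `CC(C)(C)O[C:8]1=[C:2](F)[C:4](=[O:6])[C:1](=[O:7])[O:9]1`. The 4-fluorophenyl member starts from `[O:7]=[C:1]1[O:9][C:8](c2ccc(F)cc2)=[C:2](F)[C:4]1=[O:6]`, the ethyl member from `CC[C:8]1=[C:2](F)[C:4](=[O:6])[C:1](=[O:7])[O:9]1`, and the 4-(methoxycarbonyl)phenyl member from `COC(=O)c1ccc([C:8]2=[C:2](F)[C:4](=[O:6])[C:1](=[O:7])[O:9]2)cc1`. How would you sort them as drawn? The tert-butoxy member joins its group to C8 through an oxygen atom, which gives C8 two oxygen neighbours. The ethyl member joins through a saturated carbon. The remaining two join through a carbon of a phenyl ring, and they differ only at the far para position of that ring, where one bears a fluorine and the other a methoxycarbonyl group.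

What would someone say who sees only these drawings? A forecaster tried exactly that. The forecaster reasoned that the ring oxygen and any donor on C8 would feed electron density through the double bond to C2 and into the two ring carbonyls. It reasoned that a strong donor such as tert-butoxy would therefore stabilize the closed ring strongly. The forecaster expected that this stabilization would be lost as the ring opened, and that negative character would gather on O9 and at C8, which a donor should oppose. The tert-butoxy member should therefore have the highest barrier. Ethyl was thought to stabilize the ring less as a weak donor, but the forecaster argued that it would offer no conjugation to the developing carbonyl at C8 and no way to absorb charge. The ethyl member should therefore come next highest. The forecaster thought that the two phenyl rings would conjugate with the enol double bond in the reactant and with the new carbonyl in the transition state, and that they would bring the barrier under that of the ethyl member. Between those two, the forecaster judged that the para ester group would withdraw electrons and would accommodate the developing charge at the O9-C8 end better than para fluorine. The 4-(methoxycarbonyl)phenyl member should then be the lowest of all, with the 4-fluorophenyl member second.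

Now you can open the calculation. Unless something else is named, an energy here is an electronic energy at ωB97M-V/def2-TZVP on geometries from B3LYP-D3(BJ)/def2-SVP in the gas phase, and a barrier is counted from the reactant at its lowest located minimum. On the barriers themselves: the blind forecast that the barriers would rise in the order the 4-(methoxycarbonyl)phenyl member, the 4-fluorophenyl member, the ethyl member and the tert-butoxy member does not hold: in rising order of the barrier in electronic energy above the reactant at its lowest located minimum at ωB97M-V/def2-TZVP//B3LYP-D3(BJ)/def2-SVP in the gas phase: the tert-butoxy member, 20.5 kcal/mol; the ethyl member, 31.1 kcal/mol; the 4-(methoxycarbonyl)phenyl member, 33.2 kcal/mol, and the 4-fluorophenyl member, 33.2 kcal/mol, about the same. Across the four members the calculation spans a range of 12.7 kcal/mol between the lowest and the highest value of the barrier in electronic energy above the reactant at its lowest located minimum at ωB97M-V/def2-TZVP//B3LYP-D3(BJ)/def2-SVP in the gas phase in the series.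

What else changes from member to member? Take one quantity at a time, and begin with the two breaking bonds. By bond order is meant the Wiberg bond order in the IAO basis, at B3LYP-D3(BJ)/def2-SVP. Where on the path does the saddle point lie? The transition state is late in all four members. You can put figures on that: the two breaking bonds have made 72% of their change in bond order on average at the transition state of the tert-butoxy member, and the two breaking bonds have made 77% of their change in bond order on average at the transition state of the ethyl member. Then, the two breaking bonds have made 79% of their change in bond order on average at the transition state of the 4-fluorophenyl member, and the two breaking bonds have made 79% of their change in bond order on average at the transition state of the 4-(methoxycarbonyl)phenyl member. How evenly do the two bonds change? In rising order of the synchronicity at the transition state: the tert-butoxy member, 0.85; the ethyl member, 0.91, and the 4-(methoxycarbonyl)phenyl member, 0.92, and the 4-fluorophenyl member, 0.92, about the same. At the transition state of the tert-butoxy member, O9-C1 is further along than C1-C4.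

Now leave the saddle point for a moment and compare the two ends of the reaction, with the open chain and carbon monoxide as separate molecules on one side and the closed ring on the other. In rising order of the reaction energy in electronic energy between the separate, relaxed molecules of the two sides at ωB97M-V/def2-TZVP//B3LYP-D3(BJ)/def2-SVP in the gas phase: the tert-butoxy member, 9.0 kcal/mol; the ethyl member, 21.1 kcal/mol; the 4-fluorophenyl member, 23.2 kcal/mol, and the 4-(methoxycarbonyl)phenyl member, 23.4 kcal/mol, about the same. Does the reaction energy go along with the barrier here?

Among the four members, in every pair that differs in both, the lower barrier in electronic energy above the reactant at its lowest located minimum at ωB97M-V/def2-TZVP//B3LYP-D3(BJ)/def2-SVP in the gas phase goes with the lower reaction energy between the separate, relaxed molecules of the two sides.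

Now back to the saddle point and its two distances. The optimised structures show O9-C1 at 2.20 Å and C1-C4 at 2.09 Å at the transition state of the tert-butoxy member, next to O9-C1 at 2.22 Å and C1-C4 at 2.21 Å at the transition state of the ethyl member. Then come O9-C1 at 2.24 Å and C1-C4 at 2.25 Å at the transition state of the 4-fluorophenyl member and O9-C1 at 2.24 Å and C1-C4 at 2.23 Å at the transition state of the 4-(methoxycarbonyl)phenyl member. Does the C1-C4 distance at the transition state go along with the barrier?

Among the four members, in every pair that differs in both, the lower barrier in electronic energy above the reactant at its lowest located minimum at ωB97M-V/def2-TZVP//B3LYP-D3(BJ)/def2-SVP in the gas phase goes with the shorter C1-C4 distance at the transition state; in one further pair the barrier differs though that distance does not.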